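I begin where the forecaster began, with `CO[C@@:7]1(C)[CH-:6][N:1]1C(C)=[NH2+]>>CO/[C:7](C)=[CH:6]/[N:1]=C(\C)N`. Its first thought would be that a three-membered nitrogen ring is ready to open.

I read the left side slowly. It holds a three-membered ring. The ring atoms are C7, C6 and N1. C6 bears a formal negative charge. N1 carries a side carbon, and that carbon is doubly bonded to a positively charged nitrogen. C7 carries a methoxy group and a methyl group. Now the right side. The ring is gone, the chain is open, and no formal charge remains. The drawing settles what changes. C7-N1 breaks. C7-C6 rises to a double bond, and so does the bond from N1 to its side carbon. That carbon's double bond to the other nitrogen drops to a single bond.

I follow the forecaster's reasoning from there. The forecaster reasoned that the electrons of the breaking bond would stay on N1. Those electrons would neutralise the positive charge next door. The forecaster reasoned that the lone pair on C6 would swing toward C7 to make the double bond. The forecaster judged that the separated charges would vanish and that conjugation would be gained. The methoxy oxygen was expected to donate into C7 as the bond stretched, and that would lower the cost of stretching. A step this downhill should have a low barrier. The forecaster expected an early transition state. It expected C7-N1 to be stretched there beyond its reactant length, with the new double bonds at their very start.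

Now I commit to numbers. I need the convention for energies. Energies are given in electronic energy at ωB97M-V/def2-TZVP//B3LYP-D3(BJ)/def2-SVP in the gas phase, unless something else is named, and a barrier is counted from the minimum at the reactant end of the path.

I take the overall energy of the step. It comes to a -65.0 kcal/mol reaction energy in electronic energy between the minima at the two ends of the path at ωB97M-V/def2-TZVP//B3LYP-D3(BJ)/def2-SVP in the gas phase.

How high is the climb? The calculation gives a 4.0 kcal/mol barrier in electronic energy above the minimum at the reactant end of the path at ωB97M-V/def2-TZVP//B3LYP-D3(BJ)/def2-SVP in the gas phase. The blind forecast of 9.0 kcal/mol for the barrier in electronic energy above the minimum at the reactant end of the path at ωB97M-V/def2-TZVP//B3LYP-D3(BJ)/def2-SVP in the gas phase was 5.0 kcal/mol too high.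

What shape does the route have? The path has a single stage.

I pass to the geometry of the ring bond. The optimised structure has a C7-N1 distance of 1.47 Å at the reactant end of the path and a C7-N1 distance of 1.70 Å at the transition state. The forecast of 1.95 Å for C7-N1 was 0.25 Å too long.

Next I want the electrons. Charges are IAO charges and bond orders are Wiberg bond orders in the IAO basis, at B3LYP-D3(BJ)/def2-SVP.

I look at the nitrogen. The computed values are a charge of -0.06 e on N1 at the reactant end of the path and a charge of -0.17 e on N1 at the transition state. I look at the ring carbon that carries the methoxy group. There I find a charge of 0.30 e on C7 at the reactant end of the path and a charge of 0.35 e on C7 at the transition state.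

I move on to the bonds themselves. The calculation assigns a C7-N1 bond order of 0.56 and a C7-C6 bond order of 1.12. C7-N1 stands at 35% of its change in bond order. On the look of the saddle point, the blind forecast that the transition state would be early holds: this is an early transition state.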